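I start with the drawing: `FC(F)(F)/[CH:3]=[CH:8]/[CH:9]=[CH2:2].COC(=O)C[CH:1]=[O:7]>>COC(=O)C[C@H:1]1[C@H:3](C(F)(F)F)[CH:8]=[CH:9][CH2:2][O:7]1`. C3 carries the trifluoromethyl group. C2 is the bare methylene end of the diene. C1 is the aldehyde carbon, and a methylene links it to the ester group. O7 is the aldehyde oxygen. Two bonds form: C3-C1 and C2-O7. C1-O7 drops to a single bond. C3-C8 and C9-C2 drop to single bonds, and C8-C9 rises to a double bond. The product has a six-membered ring holding C1, C3, C8, C9, C2 and O7.

As drawn, from left to right, this step is a hetero-Diels-Alder reaction of a diene with a heterodienophile.

What height comes from the structures alone? The forecaster reasoned that a carbonyl would be a poor partner for this diene. It thought the trifluoromethyl group would withdraw density from the diene. The ester should activate the aldehyde only modestly, and no catalyst would help. The forecaster expected the transition state to lie above that of an activated all-carbon pair. The forecaster reasoned that trading two pi bonds for two sigma bonds would release energy. It thought the strong carbonyl pi bond would make that gain smaller than in an all-carbon case. It expected a moderately downhill step.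

Now I need an energy. What follows is electronic energy at ωB97M-V/def2-TZVP on geometries from B3LYP-D3(BJ)/def2-SVP in the gas phase, with each barrier counted from the separated molecules, wherever nothing else is named. The climb to the saddle point comes out as a 23.5 kcal/mol barrier at ωB97M-V/def2-TZVP//B3LYP-D3(BJ)/def2-SVP in the gas phase, in electronic energy, above the separated molecules. The blind forecast of 28.0 kcal/mol for the barrier in electronic energy above the separated molecules at ωB97M-V/def2-TZVP//B3LYP-D3(BJ)/def2-SVP in the gas phase turned out 4.5 kcal/mol too high.

I keep the saddle point and change the kind of energy. With zero-point energy in, I write down a 26.1 kcal/mol barrier at ωB97M-V/def2-TZVP//B3LYP-D3(BJ)/def2-SVP in the gas phase, in electronic energy with zero-point energy, above the separated molecules. The enthalpy of activation is the heat content of the saddle point minus that of the separated molecules, with zero-point and thermal energy included. For enthalpy I note a 24.9 kcal/mol barrier at ωB97M-V/def2-TZVP//B3LYP-D3(BJ)/def2-SVP in the gas phase, in enthalpy, above the separated molecules. Free energy is my next step, and there I write a 40.6 kcal/mol barrier at ωB97M-V/def2-TZVP//B3LYP-D3(BJ)/def2-SVP in the gas phase, in free energy (harmonic, 1 atm), above the separated molecules. Treating the low modes after Grimme gives a 41.1 kcal/mol barrier at ωB97M-V/def2-TZVP//B3LYP-D3(BJ)/def2-SVP in the gas phase, in free energy (low modes after Grimme, 1 atm), above the separated molecules. I switch the standard state and get a 38.7 kcal/mol barrier at ωB97M-V/def2-TZVP//B3LYP-D3(BJ)/def2-SVP in the gas phase, in free energy (harmonic, 1 M), above the separated molecules. With both switches in place I have a 39.2 kcal/mol barrier at ωB97M-V/def2-TZVP//B3LYP-D3(BJ)/def2-SVP in the gas phase, in free energy (low modes after Grimme, 1 M), above the separated molecules.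

What does the method do to the barrier? Level after level on the same structures (the saddle point and the minima on both sides, from B3LYP-D3(BJ)/def2-SVP), the barrier in electronic energy above the separated molecules in the gas phase reads 15.3 kcal/mol at B3LYP-D3(BJ)/def2-SVP, 14.1 kcal/mol at PBE0-D3(BJ)/def2-SVP, 25.8 kcal/mol at ωB97X-D/def2-TZVP and 23.5 kcal/mol at ωB97M-V/def2-TZVP. I take the shifts one at a time. With B3LYP-D3(BJ)/def2-SVP as the reference, PBE0-D3(BJ)/def2-SVP//B3LYP-D3(BJ)/def2-SVP gives a barrier, counted from the separated molecules, that is 1.2 kcal/mol lower, in electronic energy in the gas phase. With B3LYP-D3(BJ)/def2-SVP as the reference, ωB97X-D/def2-TZVP//B3LYP-D3(BJ)/def2-SVP gives a barrier, counted from the separated molecules, that is 10.5 kcal/mol higher, in electronic energy in the gas phase.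

That leaves the end of the path. For the product side, the blind forecast of -21.0 kcal/mol for the reaction energy in electronic energy between the separate, relaxed molecules of the two sides at ωB97M-V/def2-TZVP//B3LYP-D3(BJ)/def2-SVP in the gas phase turned out 8.1 kcal/mol too high. I write down a -29.1 kcal/mol reaction energy at ωB97M-V/def2-TZVP//B3LYP-D3(BJ)/def2-SVP in the gas phase, in electronic energy, between the separate, relaxed molecules of the two sides. I also note a -21.2 kcal/mol reaction energy at ωB97M-V/def2-TZVP//B3LYP-D3(BJ)/def2-SVP in the gas phase, in electronic energy, between the minima at the two ends of the path. I finish with a -18.3 kcal/mol reaction energy at B3LYP-D3(BJ)/def2-SVP in the gas phase, in electronic energy, between the minima at the two ends of the path.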